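A: How high is the barrier of this step? `FC(F)(c1ccc(cc1)[C@H]1[N:9](CCC(F)(F)[C@@H]1CC(=O)O)C)F.C[CH2:6][Br:5]>>C[N@@+:9]1([CH2:6]C)CCC(F)(F)[C@H](CC(=O)O)[C@H]1c1ccc(C(F)(F)F)cc1.[Br-:5]`

B: What are we looking at, as drawn?

A: In kind, the step is a substitution of halide by a tertiary amine.

B: Which bonds change, and what sits on the reacting atoms?

A: N9-C6 forms and C6-Br5 breaks. C6 is the methylene carbon of the bromoethane, bonded to a methyl group and to Br5. N9 carries a methyl group and two ring carbons. The ring has six atoms. One ring carbon bears two fluorines, and another bears a side chain ending in the carboxylic acid group. The ring carbon bonded to N9 on the other side of that chain bears a phenyl ring with a trifluoromethyl group.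

B: How long are the two bonds at the transition state, set beside the two sides of the step?

A: The computation gives C6-Br5 at 1.95 Å in the path's first minimum. Next comes N9-C6 at 1.96 Å and C6-Br5 at 2.54 Å at the transition state, and then N9-C6 at 1.52 Å at the product end.

B: How straight is the line through C6?

A: The optimised structure shows N9-C6-Br5 at 162° in the transition structure. On terms for what comes next: Wiberg bond orders and charges stem from GFN2-xTB.

B: What are those bond orders at C6?

A: The calculation puts N9-C6 with a bond order of 0.36 in the transition state and C6-Br5 with a bond order of 0.52.

B: Which partner gives electrons?

A: In the computed structure, the substrate has given up charge at the saddle point, and the bromoethane has taken up charge at the saddle point.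

B: Now back to my colleague's opening question: what is the height?

A: On energies: counting starts at the two partners' complex, with gas-phase electronic energy, save where noted. The energies and coordinates rest on the neural network potential OrbMol v2. For this step the computation yields a barrier of 30.8 kcal/mol. One starting conformer lies behind the barrier. The potential approximates ωB97M-V/def2-TZVPD.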